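`[CH:6]#[N+:3][S-:1].c1coc([C:5]2=[CH:9]CCCC2)n1`

An oxazole ring, bound through its carbon between oxygen and nitrogen, sits on C5 of the alkene `c1coc([C:5]2=[CH:9]CCCC2)n1`, next to a methylene group, while C9, the other end of the double bond, carries one hydrogen and a methylene group. The carbocycle of this alkene has six members, four of them methylene groups. The nitrile sulfide `[CH:6]#[N+:3][S-:1]` is a chain of three heavy atoms: C6 carries one hydrogen and a triple bond to N3, N3 bears a formal positive charge, and S1, at the far end, bears a formal negative charge. The reaction as drawn is `[CH:6]#[N+:3][S-:1].c1coc([C:5]2=[CH:9]CCCC2)n1>>c1coc([C@@:5]23CCCC[C@@H:9]2[CH:6]=[N:3][S:1]3)n1`. As drawn, from left to right, this step is a 1,3-dipolar cycloaddition of a nitrile sulfide to an alkene. The product `c1coc([C@@:5]23CCCC[C@@H:9]2[CH:6]=[N:3][S:1]3)n1` is a fused bicycle without formal charges. C6-C9 and S1-C5 are the two new bonds. C5-C9 drops to a single bond, and the triple bond C6-N3 is a double bond in the product. The new ring has five members, namely sulfur, nitrogen and three carbons, and it shares one bond with the carbocycle. In the product, C5 bears S1, the oxazole ring, C9 and a methylene group, whereas C9 bears C6, C5, a methylene group and its hydrogen. Both are drawn as stereocentres. Both levels are run on one set of geometries, from B3LYP-D3(BJ)/def2-SVP; all energies are electronic energies in the gas phase; by reaction energy is meant the difference between the separate, relaxed molecules of the two sides. For this step the calculation gives a reaction energy of -42.1 kcal/mol at M06-2X/def2-TZVP and of -48.4 kcal/mol at ωB97M-V/def2-TZVP; the shift is -6.3 kcal/mol. In this class, with 792 steps counted, the median shift is -6.0 kcal/mol, with eight of ten between -6.6 kcal/mol and -5.3 kcal/mol; this step is among those counted and lies inside that span. On a further step of the class, take 6.0 kcal/mol off its reaction energy at M06-2X/def2-TZVP to estimate the one at ωB97M-V/def2-TZVP; the margin is 0.7 kcal/mol (how far the span above reaches from its median); the margin tells how well the one level can stand in for the other in this class, not how accurate either is. On this step: -42.1 kcal/mol less 6.0 kcal/mol gives -48.1 kcal/mol; the calculation at ωB97M-V/def2-TZVP has -48.4 kcal/mol, 0.3 kcal/mol away, inside the margin.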